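Good morning, everyone; here is the reaction as drawn: `C[CH2:9]\[CH:1]=[CH:3]/[CH:6]=[CH:5]\C=C\c1ccccc1>>C/[CH:9]=[CH:1]/[CH:3]=[CH:6]\[CH2:5]/C=C/c1ccccc1`. What sits on the reacting atoms? In the reactant, C9 carries a methyl group and the hydrogen H9, and it is joined to C1. From C1 the chain runs on through C3 and C6 to C5, and C5 bears a styryl arm that ends in a phenyl ring.

What has to change? You can read it off both sides: H9-C9 breaks and H9-C5 forms. C9-C1 rises to a double bond, and so does C3-C6, while C1-C3 and C6-C5 each drop to a single bond.

As drawn, from left to right, this step is a [1,5]-sigmatropic hydrogen shift.

How hard should this be? The forecaster reasoned that delocalization over the chain and the phenyl ring should stabilise the transition state and lower the climb somewhat. Yet the forecaster reasoned that a strong H9-C9 bond would partly break in a tight array, and that this would still exact its price.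

And the energy of the product? The forecaster reasoned that the saturated carbon C5 would interrupt the conjugation with the phenyl ring, and that this would cost energy. It expected the trans double bond of the product to offset part of that cost. The forecaster concluded that the step should be uphill on balance.

Now you need numbers. Energies are given in electronic energy at ωB97M-V/def2-TZVP//B3LYP-D3(BJ)/def2-SVP in the gas phase, unless something else is named, and a barrier is counted from the reactant at its lowest located minimum. How high is the climb? The calculation arrives at a barrier in electronic energy above the reactant at its lowest located minimum at ωB97M-V/def2-TZVP//B3LYP-D3(BJ)/def2-SVP in the gas phase that comes to 41.9 kcal/mol. The blind forecast of 35.0 kcal/mol for the barrier in electronic energy above the reactant at its lowest located minimum at ωB97M-V/def2-TZVP//B3LYP-D3(BJ)/def2-SVP in the gas phase lies 6.9 kcal/mol under the calculated value.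

What do other levels say? Keeping the structures of the saddle point and of the minima on both sides as B3LYP-D3(BJ)/def2-SVP gave them, the barrier in electronic energy above the reactant at its lowest located minimum in the gas phase is 40.2 kcal/mol at B3LYP-D3(BJ)/def2-SVP, 41.6 kcal/mol at B3LYP-D3(BJ)/def2-TZVP, 42.0 kcal/mol at M06-2X/6-311+G(d,p), 39.0 kcal/mol at PBE0-D3(BJ)/def2-TZVP and 41.9 kcal/mol at ωB97M-V/def2-TZVP. Which way does each change push the barrier? With the basis set alone changed, in electronic energy in the gas phase, the change from B3LYP-D3(BJ)/def2-SVP to B3LYP-D3(BJ)/def2-TZVP//B3LYP-D3(BJ)/def2-SVP raises the barrier, counted from the reactant at its lowest located minimum, by 1.4 kcal/mol. For the second swap, in electronic energy in the gas phase, the change from B3LYP-D3(BJ)/def2-SVP to M06-2X/6-311+G(d,p)//B3LYP-D3(BJ)/def2-SVP raises the barrier, counted from the reactant at its lowest located minimum, by 1.8 kcal/mol. For the third, in electronic energy in the gas phase, the change from B3LYP-D3(BJ)/def2-SVP to PBE0-D3(BJ)/def2-TZVP//B3LYP-D3(BJ)/def2-SVP lowers the barrier, counted from the reactant at its lowest located minimum, by 1.2 kcal/mol.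

And what if you surround the molecule with a continuum? Going from the gas phase to a conductor-like polarizable continuum model of acetonitrile at B3LYP-D3(BJ)/def2-SVP, in electronic energy, moves the barrier, counted from the reactant at its lowest located minimum, by 0.8 kcal/mol, which counts as about the same. Next, going from the gas phase to the SMD (solvation model based on density) continuum model of acetonitrile at B3LYP-D3(BJ)/def2-SVP, in electronic energy, raises the barrier, counted from the reactant at its lowest located minimum, by 1.1 kcal/mol. Then, going from the gas phase to a conductor-like polarizable continuum model of toluene at B3LYP-D3(BJ)/def2-SVP, in electronic energy, moves the barrier, counted from the reactant at its lowest located minimum, by 0.5 kcal/mol, which counts as about the same. Finally, going from the gas phase to the SMD (solvation model based on density) continuum model of toluene at B3LYP-D3(BJ)/def2-SVP, in electronic energy, moves the barrier, counted from the reactant at its lowest located minimum, by 0.7 kcal/mol, which counts as about the same.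

Where does the step lead you? The path ends with a reaction energy in electronic energy between the minima at the two ends of the path at ωB97M-V/def2-TZVP//B3LYP-D3(BJ)/def2-SVP in the gas phase that comes to -0.7 kcal/mol. The calculation also has a reaction energy in electronic energy between the minima at the two ends of the path at B3LYP-D3(BJ)/def2-SVP in the gas phase that comes to 1.7 kcal/mol. The two sides show a reaction energy in electronic energy between the separate, relaxed molecules of the two sides at ωB97M-V/def2-TZVP//B3LYP-D3(BJ)/def2-SVP in the gas phase that comes to 2.8 kcal/mol. The blind forecast of 2.0 kcal/mol for the reaction energy in electronic energy between the separate, relaxed molecules of the two sides at ωB97M-V/def2-TZVP//B3LYP-D3(BJ)/def2-SVP in the gas phase lies 0.8 kcal/mol under the calculated value and counts as a hit.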